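A: The groups around the reacting atoms can be read from the drawing: `[C:6](/[CH:9]=[CH:7]/c1c(Cl)nc2n1nc(s2)C)(=O)c1cc(c(OC)c(OC)c1)OC.C[S-:3]>>O(c1cc(/[C:6](=[CH:9]\[C@@H:7](c2c(nc3sc(nn23)C)Cl)[S:3]C)[O-])cc(OC)c1OC)C`. C6 bears the carbonyl oxygen and a trimethoxyphenyl ring. C9 is the alkene carbon next to C6. C7 is the other alkene carbon, and it bears a fused ring with a chlorine on the neighbouring ring carbon. S3 carries a methyl group and the negative charge.

B: Which bonds change?

A: C7-S3 forms, C9-C7 becomes single, C6-C9 becomes a double bond and the bond from C6 to its oxygen becomes single. In the product the negative charge sits on the oxygen at C6.

A: In kind, the step is a conjugate addition of a thiolate to an unsaturated carbonyl compound.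

B: What was forecast from the structures?

A: The forecaster was shown the structures, the bonds that change, the method and what was asked, and no number. The forecaster reasoned that the naked anion would be a strong nucleophile in the gas phase. The forecaster reasoned that the barrier would mainly be the cost of moving sulfur onto C7, pyramidalising C7 and breaking the conjugation between the alkene and the fused ring. The forecaster judged the fused ring to be the main brake. The forecaster argued that the chlorine and the thiadiazole portion would partly offset it. The forecaster reasoned that in the gas phase the thiolate would have nothing to shed, so the barrier should carry only those costs. The forecaster pictured C7-S3 in the transition structure as clearly longer than a finished bond.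

B: What does the saddle point look like?

A: The saddle point shows C7-S3 at 2.43 Å at the saddle point, beside C7-S3 of length 1.96 Å at the product end of the path. The blind forecast of 2.45 Å for C7-S3 at the saddle was 0.02 Å too long.

B: And the bonding there?

A: Charges and Wiberg bond orders were taken from GFN2-xTB. The saddle point has C7-S3 with a bond order of 0.35 at the saddle point, C9-C7 with a bond order of 1.45 and C6-C9 with a bond order of 1.22.

B: Which partner gives up charge?

A: The methanethiolate has given up electron density at the transition state, and the substrate has taken up electron density at the transition state.

B: What is the barrier?

A: The zero is the complex of the two partners, with gas-phase electronic energy. OrbMol v2 (a neural network potential) provided both geometries and energies. The potential was built to copy ωB97M-V with def2-TZVPD. A small network taught on like steps at the potential's target DFT level corrected geometries and energies alike. The climb comes out as a 2.5 kcal/mol barrier. The blind forecast of 6.0 kcal/mol for the barrier lay 3.5 kcal/mol too high. The barrier starts from a single arrangement and conformer of the partners, and a lower one may exist.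

B: And the reaction energy?

A: The computation shows a reaction energy of 0.8 kcal/mol between the minima at either end. In one direction, forward or back, the barrier is near the error of the method. The saddle point lies below the separated partners.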